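Let us start with what is drawn. On one side we have `C[CH:2]=[O:9]`: the carbonyl carbon C2 carries a methyl group and a hydrogen and is double-bonded to O9. On the other side we have `[NH2:8][N:5]=[O:4]`: the amino nitrogen N8 bears H8 and a further hydrogen, N8 is joined to N5, and N5 is double-bonded to the nitroso oxygen O4. The product is `[H]/[N:8]=[N:5]/[O:4][CH:2](C)[OH:9]`. Going from one drawing to the other, C2-O4 forms and O9-H8 forms, while N8-H8 breaks. N8-N5 rises to a double bond, N5-O4 drops to a single bond, and C2-O9 drops to a single bond. The reacting atoms C2, O9, H8, N8, N5 and O4 make up a ring of six atoms at the transition state.

What would one say from the structures alone? The forecaster reasoned that the ring would be comfortable but that the electronic demand would be poor. It reasoned that the nitroso oxygen would be a weak nucleophile, that the amino hydrogen would not be very acidic, and that the aldehyde carbon would be only a middling electrophile. On the sequence, the forecaster expected O4 to attack C2 and negative charge to gather on O9, which would then pull H8 away from N8. The forecaster thought that the bond to carbon would be the demanding part and that C2 should be pyramidal before the proton moves, so the saddle point was expected past the midpoint. It expected no intermediate and one continuous motion.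

Now we walk the path. Two conventions before any number goes on the board: energies are given in electronic energy at B3LYP-D3(BJ)/def2-SVP in the gas phase, unless something else is named, and a barrier is counted from the complex of the two partners, and bond orders are Wiberg bond orders in the IAO basis.

We begin at the reactant end and look at where H8 sits between N8 and O9, and at the gap between C2 and O4: at 1% of the stretch of the path in which the bonds change the electronic energy at B3LYP-D3(BJ)/def2-SVP in the gas phase is 7.0 kcal/mol above the complex of the two partners, with O9-H8 at 1.74 Å (bond order 0.08), C2-O4 at 2.30 Å (0.10), N8-H8 at 1.04 Å (0.80).

Next we ask how high the top is. For the climb we write down a 19.2 kcal/mol barrier in electronic energy above the complex of the two partners at B3LYP-D3(BJ)/def2-SVP in the gas phase. Beside it, on the same geometries, we write a 20.9 kcal/mol barrier in electronic energy above the complex of the two partners at ωB97M-V/def2-TZVP//B3LYP-D3(BJ)/def2-SVP in the gas phase. On the height, then: the blind forecast of 31.0 kcal/mol for the barrier in electronic energy above the complex of the two partners at B3LYP-D3(BJ)/def2-SVP in the gas phase came out 11.8 kcal/mol too high.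

Where does this top lie on the path? The transition state comes at 56% of the stretch of the path in which the bonds change. The blind forecast that the transition state would be late does not hold: judged by how far the bond changes have come, the transition state is central.

Which of the two new bonds moves when? For the bond to carbon, C2-O4 reaches half of its change at 54% of the stretch of the path in which the bonds change, and for the bond to hydrogen, O9-H8 reaches half of its change at 58% of that stretch. As for the sequence, the blind forecast that C2-O4 would change before O9-H8 along the path does not hold: along the path C2-O4 and O9-H8 change together.

Does anything interrupt the motion? Regarding the shape of the path, the forecast that the path would run in one stage holds: the path has a single stage.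

Finally we step to the product side and look again at the same three contacts, H8 with its two neighbours and C2 with O4: at 74% of the stretch of the path in which the bonds change the electronic energy at B3LYP-D3(BJ)/def2-SVP in the gas phase is 12.4 kcal/mol above the complex of the two partners, with O9-H8 at 1.00 Å (bond order 0.67), C2-O4 at 1.75 Å (0.64), N8-H8 at 1.60 Å (0.19).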